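In `O=[C:7]=[C:4](Cl)Cl.CCOC(=O)[C:5]#[CH:3]>>CCOC(=O)[C:5]1=[CH:3][C:4](Cl)(Cl)[C:7]1=O`, two bonds have to be made: C4-C3 and C7-C5. C4-C7 drops to a single bond, and C5-C3, drawn triple on the left, is drawn double on the right. C4 carries the two chlorines and C7 the oxygen; C5 carries the ester group and C3 its hydrogen. C7 is joined to C5 and C4 to C3, so a four-membered ring closes from C3, C4, C7 and C5.

As drawn, from left to right, this step is a [2+2] cycloaddition of a ketene with an alkyne to a cyclobutenone.

Where do the structures come from? The saddle point and the minima on both sides were optimised at B3LYP-D3(BJ)/def2-SVP. Each further level in this text is a single point on those geometries. Two questions stay open. How high does the saddle point stand at each level? And what does each level give for the energy between the two sides?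

What follows is electronic energy at B3LYP-D3(BJ)/def2-SVP in the gas phase, with each barrier counted from the separated molecules, wherever nothing else is named.

Start with the level on which the structures were found. For the saddle point, the calculation gives a barrier of 14.8 kcal/mol above the separated molecules, in electronic energy at B3LYP-D3(BJ)/def2-SVP in the gas phase. Between the two sides stands a reaction energy of -58.4 kcal/mol between the separate, relaxed molecules of the two sides, in electronic energy at B3LYP-D3(BJ)/def2-SVP in the gas phase.

The next level to ask is M06-2X/6-31G(d). What does the saddle point come to there? Single points on the same geometries yield a barrier of 19.2 kcal/mol above the separated molecules, in electronic energy at M06-2X/6-31G(d)//B3LYP-D3(BJ)/def2-SVP in the gas phase. With B3LYP-D3(BJ)/def2-SVP as the reference, M06-2X/6-31G(d)//B3LYP-D3(BJ)/def2-SVP gives a barrier, counted from the separated molecules, that is 4.4 kcal/mol higher, in electronic energy in the gas phase. For the two sides, the computed value is a reaction energy of -60.3 kcal/mol between the separate, relaxed molecules of the two sides, in electronic energy at M06-2X/6-31G(d)//B3LYP-D3(BJ)/def2-SVP in the gas phase.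

That leaves ωB97M-V/def2-TZVP. How high is the same saddle point here? Single points on those geometries return a barrier of 21.9 kcal/mol above the separated molecules, in electronic energy at ωB97M-V/def2-TZVP//B3LYP-D3(BJ)/def2-SVP in the gas phase. With B3LYP-D3(BJ)/def2-SVP as the reference, ωB97M-V/def2-TZVP//B3LYP-D3(BJ)/def2-SVP gives a barrier, counted from the separated molecules, that is 7.1 kcal/mol higher, in electronic energy in the gas phase. The two sides, finally, are separated by a reaction energy of -56.3 kcal/mol between the separate, relaxed molecules of the two sides, in electronic energy at ωB97M-V/def2-TZVP//B3LYP-D3(BJ)/def2-SVP in the gas phase.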